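`C[C:3]1=[CH:4]C[CH:9]=[CH:2]1.FC(F)(F)[CH:7]=[O:1]>>C[C:3]1=[CH:2][C@H:9]2C[C@@H:4]1[O:1][C@H:7]2C(F)(F)F`

`COC(=O)[C:3]1=[CH:4]C[CH:9]=[CH:2]1.FC(F)(F)[CH:7]=[O:1]>>COC(=O)[C:3]1=[CH:2][C@@H:9]2C[C@H:4]1[O:1][C@@H:7]2C(F)(F)F`

The two reactions shown share their class: either one, taken from left to right as drawn, is a hetero-Diels-Alder reaction of a diene with a heterodienophile.

One change separates the two drawings: the methyl member carries a methyl group on C3, and the methoxycarbonyl member carries a methoxycarbonyl group there, attached through its carbonyl carbon. From here on, I mean both members. Left-hand side: two separate molecules. One is a five-membered carbon ring with double bonds C3-C4 and C9-C2, and a methylene carbon between C4 and C9. The other is the aldehyde, with C7-O1 as its carbonyl and a trifluoromethyl group on C7. Right-hand side: one bicyclic molecule. Two bonds form, C9-C7 and C4-O1. C7-O1 drops to a single bond, and so do C3-C4 and C9-C2, while C2-C3 rises to a double bond. The new bonds close a six-membered ring of C2, C3, C4, O1, C7 and C9, bridged by the methylene carbon. Position of the changed group, left-hand side: on C3, at one end of the C3-C4 double bond. Right-hand side: on C3, now at one end of the C2-C3 double bond. C3 is an atom whose own bonds change, and it stands next to C4, which carries the new bond to O1. C9, with the other new bond, is two bonds from C3, through C2.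

A reaction energy is, for both members, the difference between the separate, relaxed molecules of the two sides, left-hand side subtracted from right-hand side; structures are not part of the comparison: reactants and products are those of B3LYP-D3(BJ)/def2-SVP, and so are the harmonic frequencies; which member has the lower, that is the more negative, reaction energy is said only for differences above 1.0 kcal/mol; what is compared throughout is the reaction energy at B3LYP-D3(BJ)/def2-SVP in the gas phase; each free energy is that of ideal gases at 1 atm and 298.15 K; where two molecules become one, the free motion of two is traded for vibration in one, and the entropy so lost puts the reaction energy in free energy above the electronic one.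

The reaction energies in electronic energy are -19.9 kcal/mol (the methyl member) and -18.8 kcal/mol (the methoxycarbonyl member): the methyl member is lower in reaction energy by 1.1 kcal/mol.

The methyl member has a reaction energy of -0.7 kcal/mol in free energy, the methoxycarbonyl member one of 0.5 kcal/mol; the two differ by 1.2 kcal/mol, with the methyl member the lower.

The difference, the methoxycarbonyl member's reaction energy less the methyl member's, is itself a reaction energy: that of a formal exchange, the methoxycarbonyl member's reaction run forwards and the methyl member's run backwards.

The methyl member's reaction energy shifts by +19.2 kcal/mol between electronic energy and free energy; the methoxycarbonyl member's shifts by +19.3 kcal/mol; that takes the difference from +1.1 kcal/mol to +1.2 kcal/mol: a change of 0.1 kcal/mol.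

The count for this class covers 479 pairs built from 470 reactions: 0.3 kcal/mol is the median size of a difference's change, 18.9 kcal/mol that of a reaction energy's shift; in eight pairs out of ten the change is 0.7 kcal/mol or less; 337 pairs can be ranked in electronic energy, and in free energy the ranking is unchanged in 317, reversed in none and lost, as too close, in 20; this pair is part of that count.

If the pair is a new one of this class, the difference in electronic energy is kept as the estimate in free energy, with 0.7 kcal/mol either way covering eight cases out of ten; the lower member stays the lower in 317 of 337 pairs that can be ranked; single reaction energies are shifted at least twice as much, 18.9 kcal/mol against 0.3 kcal/mol in the median; whether the harmonic treatment is right in itself, these counts do not say.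

This pair: a change of 0.1 kcal/mol in the difference, within the 0.7 kcal/mol that covers eight pairs in ten; the methyl member stays the lower member, in electronic energy and in free energy.

How often such an estimate holds was counted on some computed cases of the class; for further cases it may hold less often.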